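Look first at the groups on this ring, since everything you can say in advance starts there: `CC(=O)[CH:4]1[N:6]=[C:3]1C>>CC(=O)[CH:4]=[N+:6]=[C-:3]C`. The reactant is a three-membered ring of two carbons and one nitrogen. What sits on the reacting atoms? C4 carries an acetyl group and one hydrogen. C3 carries a methyl group and is double-bonded to N6. Now compare the right-hand side of the drawing. The ring is gone, although N6 stays bonded to both carbons. C4-C3 breaks, and C4-N6 rises to a double bond. One bond breaks and none forms. In the drawn product N6 carries a plus charge and C3 a minus charge.

What would you predict from the drawing alone? One would expect a charge-separated species of high energy once the ring opens. The forecaster reasoned that this separation of charge would cost the step dearly. The acetyl group on C4 should take up some negative charge and ease the transition state a little. The forecaster concluded that the cost of the charges would set the barrier, with the acetyl group trimming it. Because the step should be costly, the transition state should come late with C4-C3 already stretched. The forecaster pictured bond stretching and charge separation as one motion, so the path should run in a single stage.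

Now to the calculation, and two conventions before you walk the path. Energies are given in electronic energy at B3LYP-D3(BJ)/def2-SVP in the gas phase, unless something else is named, and a barrier is counted from the minimum at the reactant end of the path. By bond order is meant the Wiberg bond order in the IAO basis.

Keep your eye on C4-C3 low on the climb. 4% into the stretch of the path in which the bonds change, the electronic energy at B3LYP-D3(BJ)/def2-SVP in the gas phase stands at 10.0 kcal/mol above the minimum at the reactant end of the path; C4-C3 is 1.52 Å long (bond order 0.90). Now stay with C4-C3 and go on up the path. 76% into that stretch the energy stands at 47.8 kcal/mol; C4-C3 is 1.96 Å long (bond order 0.49). The point at 76% of that stretch is not the path's end: its energy stands 45.7 kcal/mol above the minimum at the product end of the path. The step has a 2.1 kcal/mol reaction energy in electronic energy between the minima at the two ends of the path at B3LYP-D3(BJ)/def2-SVP in the gas phase.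

Where does the transition state lie? The transition state lies at 86% of the stretch of the path in which the bonds change. And how is the breaking bond doing by then? C4-C3 reaches half of its change at 61% of that stretch. The blind forecast that the transition state would be late holds: judged by how far the bond change has come at the transition state, 80% (under 40% early, over 60% late), the transition state is late; the per cent of the stretch says where it lies on the way, which is another measure.

How high is the saddle? The calculation gives a barrier of 51.6 kcal/mol in electronic energy above the minimum at the reactant end of the path at ωB97M-V/def2-TZVP//B3LYP-D3(BJ)/def2-SVP in the gas phase. The path's own profile has a barrier of 48.7 kcal/mol in electronic energy above the minimum at the reactant end of the path at B3LYP-D3(BJ)/def2-SVP in the gas phase. The blind forecast of 38.0 kcal/mol for the barrier in electronic energy above the minimum at the reactant end of the path at B3LYP-D3(BJ)/def2-SVP in the gas phase came out 10.7 kcal/mol too low.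

Last, the shape of the path: the blind forecast that the path would run in one stage holds: the path has a single stage. With the geometries unchanged, a better level, ωB97M-V/def2-TZVP, gives this step a reaction energy of +12.3 kcal/mol.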